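What stands on the reacting atoms? Here is the reaction as drawn: `O=[C:6]([N:5]=[N+:2]=[N-:4])[CH2:7]C1CCCC1>>[N:4]#[N:2].O=[C:6]=[N:5][CH2:7]C1CCCC1`. The left side is an acyl azide. C6 is a carbonyl carbon, and it carries the azide group through N5. The azide chain runs from N5 through N2 to N4, with a formal plus on N2 and a formal minus on N4. On its other side C6 is bonded to C7, a methylene carbon, and C7 carries the cyclopentane ring. That ring has five carbons and is drawn the same on both sides of the arrow.

What has to change to reach the right side? There stand dinitrogen, `[N:4]#[N:2]`, and an isocyanate, `O=[C:6]=[N:5][CH2:7]C1CCCC1`. In the isocyanate, N5 is bonded to C7 and to C6, and C6 still bears the oxygen. So C7 has left C6 and is now bonded to N5, with its ring still attached. N2 and N4 no longer have any bond to N5, so they depart as a separate molecule. Neither product carries a formal charge as drawn.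

How many bonds are involved? Two bonds break, one forms, and two gain bond order. All five changes belong to the same step and pass through one saddle point. The carbon-oxygen double bond is drawn alike on both sides, and no bond of the ring changes.

What does this step cost?

Energies are electronic, at B3LYP-D3(BJ)/def2-SVP; the barrier is counted from the minimum at the reactant end of the path; each number in a solvent rests on single points at the gas-phase geometries and is set against the gas phase; 0.5 kcal/mol or less counts as about the same. The calculation finds a barrier of 35.7 kcal/mol in the gas phase for this step. With the conductor-like model, acetonitrile lowers the barrier by 1.4 kcal/mol; toluene lowers it by 0.8 kcal/mol. With SMD, acetonitrile lowers the barrier by 1.0 kcal/mol; toluene lowers it by 0.5 kcal/mol: the second counts as about the same as in the gas phase. Which of the two continuum models is used, the conductor-like one or SMD, moves the barrier by no more than 0.5 kcal/mol for either solvent.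

Which atoms carry the changes?

By charge is meant the IAO charge. The labelled atoms are the carbonyl carbon C6, the methylene carbon C7 and the three azide nitrogens N5, N2 and N4: at them C7-N5 forms, C7-C6 and N5-N2 break, C6-N5 rises to a double bond and N2-N4 rises to a triple bond. The labelled atoms bear 0.42 e less charge, whatever its sign, at the transition state than at the reactant end of the path. In every 100 steps computed alike whose labelled atoms bear over 0.10 e less charge, signs aside, at the transition state, acetonitrile in the conductor-like model lowers the barrier in 31, raises it in 33 and leaves it about the same in 36: this step belongs to the 31 with the lower barrier; in SMD acetonitrile lowers this step's barrier. B3LYP-D3(BJ)/def2-SVP puts this step's gas-phase barrier too high: on the same geometries ωB97M-V/def2-TZVP gives 27.4 kcal/mol.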